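In the reaction `C[C:4]1(C)NC(N)[C:6]1=O.[OH2:7]>>C[CH:4](C)NC(N)[C:6](=O)[OH:7]`, C4 carries two methyl groups and the ring nitrogen, and C6 carries a ketone oxygen and the ring carbon that bears the amino group. In this step a carbon-hydrogen bond forms, a carbon-oxygen bond forms, a carbon-carbon bond breaks and a hydrogen-oxygen bond breaks; the steps of its class, steps that start from two molecules, taken from a public data set and computed anew, all share this pattern of bonds between the same elements. Of a structure only the changing bonds, and which of them have an atom in common, decide on membership; 10 non-hydrogen atoms is the largest member's size. The organic reactant is a four-membered ring of one nitrogen and three carbons. C4 and C6 are neighbouring ring carbons, joined directly by a single bond. C4 is a quaternary carbon with no hydrogen on it. C6 is the ketone carbon, and the ring carbon on its other side carries one hydrogen as well as the amino group. The second reactant is one water molecule, with O7 as its oxygen and H7 as one of its hydrogens. In this step C4-C6 breaks and the ring opens. O7-H7 breaks as well, and the water is divided between the two carbons of the lost bond. C6-O7 forms at the ketone carbon, and C4-H7 forms at the carbon with the two methyl groups. At the saddle point the reacting atoms C4, C6, O7 and H7 form a ring of four atoms. The product is an open chain: C6 now belongs to a carboxylic acid group with O7 as its hydroxyl oxygen, and C4 bears the former H7 as the centre of an isopropyl group on the nitrogen. Counted from the separated molecules: electronic energies, gas phase, geometries from B3LYP-D3(BJ)/def2-SVP throughout. +11.5 kcal/mol: by so much this step's barrier moves from B3LYP-D3(BJ)/def2-SVP, 43.0 kcal/mol, to ωB97M-V/def2-TZVP, 54.5 kcal/mol. The class's own record, 69 steps computed alike: a median move of +8.8 kcal/mol, eight of ten from +6.8 kcal/mol to +10.3 kcal/mol: this step lies over the upper end of that span. The barrier at ωB97M-V/def2-TZVP of a next step computed alike is estimated by its barrier at B3LYP-D3(BJ)/def2-SVP with the class's median added, give or take 2.0 kcal/mol: the sum lay that near in eight of ten or more of the steps counted. With nothing added this step's barriers at B3LYP-D3(BJ)/def2-SVP and at ωB97M-V/def2-TZVP lie 11.5 kcal/mol apart; the class's median added gives a sum of 51.8 kcal/mol, 2.7 kcal/mol away: outside the allowance. The 69 steps counted include this step.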